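The forecaster could see the drawn structures, the list of bonds that change, and the method that was asked about; no energy, no length and no bond order from the calculation was on view. The starting material is `C/[CH:4]=[C:3](/O)[N:8]=[C:9](C)C`, an open chain in which C9 is double bonded to N8, N8 is single bonded to C3, and C3 is double bonded to C4. C9 carries two methyl groups, C3 a hydroxyl group and C4 one methyl group. The product is `C[C@H:4]1[C:3](O)=[N:8][C:9]1(C)C`, a four-membered ring. On the way there C9-C4 forms, C3-C4 drops to a single bond, C3-N8 rises to a double bond, and C9-N8 drops to a single bond.

The forecaster reasoned that this was a four-electron ring closure of a conjugated chain. It reasoned that the price would lie in twisting the chain ends, in giving up conjugation and in building a small ring with a double bond inside it. The substituents were expected to give scarcely any help. The forecaster thought that the hydroxyl group might make C4 somewhat more nucleophilic, but it reasoned that polarisation should bring only slight relief in a closure of this type. The forecaster assumed that the closure would cost energy overall, and it inferred that the transition state should therefore lie toward the product side. On the same grounds the new bond was expected to be fairly short at the saddle point. The forecaster judged that closures of this kind would be intrinsically costly, and it guessed its barrier from that.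

Now the geometry of the saddle point, where the reacting atoms form a ring of four. The optimised structure has C9-C4 at 2.24 Å at the transition state, and the finished ring has C9-C4 at 1.58 Å at the product end of the path. For this distance, the blind forecast of 2.10 Å for C9-C4 at the transition state came out 0.14 Å too short, which counts as a hit.

A word on conventions is needed for what comes next: the bond orders are of Wiberg's kind, in the IAO basis and the charges are IAO charges, at B3LYP-D3(BJ)/def2-SVP. At the saddle point the chain shows C9-C4 with a bond order of 0.47 at the transition state and C3-N8 with a bond order of 1.48. The two bonds that were double in the open chain appear as C3-C4 with a bond order of 1.25 and C9-N8 with a bond order of 1.29. As a measure of the new bond's progress, C9-C4 has covered 48% of the way to its product bond order. The blind forecast that the transition state would be late does not hold: this is a central transition state. In addition, the path runs in one stage.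

That leaves the energies, and here energies are given in electronic energy at ωB97M-V/def2-TZVP//B3LYP-D3(BJ)/def2-SVP in the gas phase, unless something else is named, and a barrier is counted from the minimum at the reactant end of the path. Across the ring closure the calculation finds a reaction energy in electronic energy between the minima at the two ends of the path at ωB97M-V/def2-TZVP//B3LYP-D3(BJ)/def2-SVP in the gas phase that comes to -1.8 kcal/mol. The climb to the saddle point comes out as a barrier of 40.9 kcal/mol in electronic energy above the minimum at the reactant end of the path at ωB97M-V/def2-TZVP//B3LYP-D3(BJ)/def2-SVP in the gas phase. Against this value, the blind forecast of 38.0 kcal/mol for the barrier in electronic energy above the minimum at the reactant end of the path at ωB97M-V/def2-TZVP//B3LYP-D3(BJ)/def2-SVP in the gas phase came out 2.9 kcal/mol too low.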